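Start with the bonds to be made and broken, between the named atoms of this step: `[H]/[N:1]=[C:6](\C)C[CH:5]([C:7]#C)[NH2:8]>>[H]/[N:8]=[CH:5]/C[C:6](C)([C:7]#C)[NH2:1]`. The class of this step gathers steps that start from one molecule, drawn from two public data sets and recomputed at one level, in each of which, as here, a carbon-carbon bond forms, a hydrogen-nitrogen bond forms, a carbon-carbon bond breaks, a hydrogen-nitrogen bond breaks, a carbon-nitrogen single bond becomes a double bond and a carbon-nitrogen double bond becomes a single bond. In the steps of one class the same bonds change and the same ones share an atom; the members have at most 10 non-hydrogen atoms.

C6-C7 and N1-H8 have to be made, while C5-C7 and N8-H8 have to be broken. C5-N8 rises to a double bond and C6-N1 drops to a single bond. At the saddle point, C5, C7, C6, N1, H8 and N8 form a ring of six atoms.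

The reactant is an open chain carrying two nitrogen groups. N1 is an imine nitrogen: it bears one hydrogen and is double-bonded to C6, which also bears a methyl group and a methylene group. That methylene group links C6 to C5. C5 bears one hydrogen, the alkyne carbon C7 and the amino nitrogen N8, which holds two hydrogens, H8 among them. C7 is triple-bonded to a terminal carbon that carries one hydrogen.

The product has a new amino group at C6, with N1 now holding two hydrogens, and C6 now bears the alkyne through C7 as well as its methyl and methylene groups. C5 now bears one hydrogen and the double bond to N8, which holds one hydrogen.

In this class one molecule passes through the saddle point; level, geometries and harmonic frequencies: B3LYP-D3(BJ)/def2-SVP, gas phase; both barriers count from the minimum at the reactant end of the path. The energy that vibrations keep at absolute zero, the zero-point energy, differs between starting point and saddle point: that difference is added to the electronic barrier. This step's barrier goes from 56.9 kcal/mol in electronic energy to 53.4 kcal/mol with zero-point energy: by -3.5 kcal/mol. -3.5 kcal/mol is the median correction over 39 of the class's steps, and -4.8 kcal/mol to -2.6 kcal/mol holds four in five of them; the step told here lies inside that range. Taking 3.5 kcal/mol off the electronic barrier of each of these steps gave the one with zero-point energy to within 1.3 kcal/mol in at least four cases in five: the margin to keep. Here: 53.4 kcal/mol with the median correction, 53.4 kcal/mol by the calculation: 0.0 kcal/mol apart, inside the margin.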